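Both channels begin from the same two molecules, `C[CH:4]=[O:3]` and `C/[CH:9]=[CH:7]\O`. In the first, C4 carries a methyl group and a hydrogen and is doubly bonded to O3. In the second, C7 and C9 share a double bond; C7 bears the hydroxyl group, C9 a methyl group. Each channel joins the two double bonds into a ring of four atoms made of C4, O3, C7 and C9, and each gives one molecule as product.

The fork lies in which end meets which. In channel 1, `C[CH:4]=[O:3].C/[CH:9]=[CH:7]\O>>C[CH:4]1[O:3][CH:7](O)[CH:9]1C`, the bonds C4-C9 and O3-C7 form, and the ring carbon C7 of `CC1OC(O)C1C` has two oxygen atoms attached, the ring oxygen and the hydroxyl oxygen. In channel 2, `C[CH:4]=[O:3].C/[CH:9]=[CH:7]\O>>C[C@@H:4]1[O:3][C@@H:9](C)[CH:7]1O`, the bonds C4-C7 and O3-C9 form, and in `C[C@@H:4]1[O:3][C@@H:9](C)[CH:7]1O` the hydroxyl group stands on the ring carbon opposite the ring oxygen. In either product C7-C9 drops to a single bond, and C4-O3 drops to a single bond as well.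

The forecaster reasoned that the hydroxyl group would push electron density from C7 onto C9. It thought C9 the nucleophilic carbon, and it thought C7 the carbon able to carry positive charge with the support of its hydroxyl oxygen. The forecaster judged C4 to be the electrophilic end of the carbonyl group and O3 the nucleophilic end. A four-centre closure of this kind was expected to have one new bond ahead of the other, so the regiochemistry should depend on where the developing charges can sit. In channel 1 every partial charge would sit where the substituents support it. In channel 2 the forecaster pictured a mismatch, with positive character that would fall on C9, a carbon with only a methyl group for support. It reasoned that the meeting of the two methyl-bearing carbons in channel 1 would cost something, but that this should weigh less than the electronic mismatch. The forecaster expected that channel 1 would have the lower barrier, by a definite margin.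

For the transition states, the charges are IAO charges and the bond orders are of Wiberg's kind, in the IAO basis, at B3LYP-D3(BJ)/def2-SVP on the data set's geometries. On the two new bonds of channel 1: C4-C9 stands at 62% of its change in bond order at the transition state of channel 1, and O3-C7 stands at 28% of its change in bond order. For channel 2 the calculation gives the corresponding shares: C4-C7 stands at 60% of its change in bond order at the transition state of channel 2, and O3-C9 stands at 35% of its change in bond order. In each four-membered transition state the carbon-carbon bond can be set against the carbon-oxygen bond: C4-C9 is further along than O3-C7 at the transition state of channel 1, and at the transition state of channel 2, C4-C7 is further along than O3-C9. On position, the transition state is central in both channels.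

The charges on the two former alkene carbons come next. The calculation gives -0.22 e on C9 at the transition state of channel 1 and 0.27 e on C7. For the other channel it gives -0.02 e on C7 at the transition state of channel 2 and 0.11 e on C9. On the carbonyl carbon, the charge on C4 at the transition state of channel 1, 0.23 e, and that at the transition state of channel 2, 0.22 e, are about the same.

Now the energies: what follows is electronic energy at B3LYP-D3/TZVP in the gas phase wherever nothing else is named, with each barrier counted from the separate reactants, each as the data set optimised it on its own. The energies are the RGD1 data set's own, at B3LYP-D3/TZVP; the set assigned each saddle point to its reaction with a trained classifier and reports no path followed from any of them at a DFT level; bond orders and charges are ours, at B3LYP-D3(BJ)/def2-SVP on the data set's geometries. On the two barriers: the blind forecast that channel 1 would have the lower barrier holds: the barrier in electronic energy at B3LYP-D3/TZVP in the gas phase (above the separate reactants, each as the data set optimised it on its own) on channel 1, 44.3 kcal/mol, is lower than that on channel 2, 56.7 kcal/mol. According to the calculation, the barrier in electronic energy at B3LYP-D3/TZVP in the gas phase (above the separate reactants, each as the data set optimised it on its own) of channel 2 lies 12.4 kcal/mol above that of channel 1. On the size of that gap: the blind forecast of 6.0 kcal/mol for the gap by which channel 1 would lie below the other, both barriers taken in electronic energy at B3LYP-D3/TZVP in the gas phase (above the separate reactants, each as the data set optimised it on its own), came out 6.4 kcal/mol too small. No winner is named among these channels: the data set holds further channels from this reactant that are not told here. For the two products the calculation finds that the reaction energy in electronic energy at B3LYP-D3/TZVP in the gas phase (between the molecules of the two sides, each as the data set optimised it on its own) on channel 2, -0.9 kcal/mol, is higher than that on channel 1, -7.5 kcal/mol.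

And the charge on the carbonyl oxygen at the transition state?

In this pair the lower barrier in electronic energy at B3LYP-D3/TZVP in the gas phase goes with the more negative charge on O3 at the transition state.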